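What has to be known first is what sits where. In `C[C:7](C)([CH2:4]C1CC1)[N+:2](C)(C)[O-:8]` the negatively charged oxygen O8 is bonded to the positively charged nitrogen N2, which also bears two methyl groups. N2 is bonded to C7, C7 carries two methyl groups of its own, and C7 is bonded to C4, which bears H4 and a cyclopropyl group. Which bonds have to change? The reaction as drawn is `C[C:7](C)([CH2:4]C1CC1)[N+:2](C)(C)[O-:8]>>C[C:7](C)=[CH:4]C1CC1.C[N:2](C)[OH:8]`. One bond forms and two break: H4-O8 forms, H4-C4 breaks and C7-N2 breaks, while C4-C7 rises to a double bond. All five members are drawn with these same changes.

What differs, then? The group on C4, and nothing else. Two members place a carbon with a multiple bond directly on C4: the cyano group in `C[C:7](C)([CH2:4]C#N)[N+:2](C)(C)[O-:8]` and the methoxycarbonyl group in `COC(=O)[CH2:4][C:7](C)(C)[N+:2](C)(C)[O-:8]`. The other three put a carbon with single bonds alone on C4. These are the difluoromethyl group in `C[C:7](C)([CH2:4]C(F)F)[N+:2](C)(C)[O-:8]`, with two fluorines on that carbon; the cyclopropyl group, attached through a ring carbon; and the cyanomethyl group in `C[C:7](C)([CH2:4]CC#N)[N+:2](C)(C)[O-:8]`, where a methylene stands between C4 and the nitrile.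

What could one guess from these drawings alone? The forecaster reasoned that the barrier would depend on two abilities of the group on C4: carrying partial negative charge on C4 and conjugating with the forming double bond. The forecaster judged that the methoxycarbonyl group would do both jobs and should give the lowest barrier. It reasoned that the cyano group would do both nearly as well and should come second. The forecaster expected that the fluorines of the difluoromethyl group would pull electrons inductively and give a moderate lowering. The cyclopropyl group was expected to help less, with weak conjugation through its bent bonds. The forecaster reasoned that the nitrile of the cyanomethyl group would have no conjugative contact with C4 and that this member should have the highest barrier.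

Every barrier needs its reference: energies are given in electronic energy at ωB97M-V/def2-TZVP//B3LYP-D3(BJ)/def2-SVP in the gas phase and a barrier is counted from the reactant at its lowest located minimum, unless something else is named. The blind forecast that the barriers would rise in the order the methoxycarbonyl member, the cyano member, the difluoromethyl member, the cyclopropyl member and the cyanomethyl member holds as far as the calculation tells them apart: in rising order of the barrier in electronic energy above the reactant at its lowest located minimum at ωB97M-V/def2-TZVP//B3LYP-D3(BJ)/def2-SVP in the gas phase: the methoxycarbonyl member, 14.8 kcal/mol; the cyano member, 17.2 kcal/mol; the difluoromethyl member, 22.7 kcal/mol; the cyclopropyl member, 25.1 kcal/mol, and the cyanomethyl member, 25.7 kcal/mol, about the same. How wide is the spread? The calculation covers a range of 10.9 kcal/mol between the lowest and the highest value of the barrier in electronic energy above the reactant at its lowest located minimum at ωB97M-V/def2-TZVP//B3LYP-D3(BJ)/def2-SVP in the gas phase in the series. A sceptic next asks what the other level of the calculation says about the spread. Here there is a range of 5.4 kcal/mol between the lowest and the highest value of the barrier in electronic energy above the reactant at its lowest located minimum at B3LYP-D3(BJ)/def2-SVP in the gas phase in the series.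

What of the reaction energy across the five members? In rising order of the reaction energy in electronic energy between the separate, relaxed molecules of the two sides at ωB97M-V/def2-TZVP//B3LYP-D3(BJ)/def2-SVP in the gas phase: the cyano member, 0.9 kcal/mol; the cyclopropyl member, 2.3 kcal/mol, and the methoxycarbonyl member, 2.5 kcal/mol, about the same; the cyanomethyl member, 4.6 kcal/mol; the difluoromethyl member, 5.7 kcal/mol. Among the five members, in five of the eight pairs that differ in both, the lower barrier in electronic energy above the reactant at its lowest located minimum at ωB97M-V/def2-TZVP//B3LYP-D3(BJ)/def2-SVP in the gas phase goes with the lower reaction energy between the separate, relaxed molecules of the two sides, in the other three with the higher: the two do not go one way together; in one further pair the barrier differs though the reaction energy does not.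

Next comes the saddle point itself, and a reader has to know what its numbers mean. Charges are IAO charges and bond orders are Wiberg bond orders in the IAO basis, at B3LYP-D3(BJ)/def2-SVP. Where on the path does it stand? The transition state is central in all five members. How far have the drawn bonds come? On average the three forming and breaking bonds stand at 49% of their change in bond order at the transition state of the cyclopropyl member, and on average the three forming and breaking bonds stand at 42% of their change in bond order at the transition state of the methoxycarbonyl member.

What about the individual distances? In rising order of the length of C7-N2 at the transition state: the methoxycarbonyl member, 1.81 Å; the cyano member, 1.94 Å; the difluoromethyl member, 2.12 Å; the cyanomethyl member, 2.19 Å; the cyclopropyl member, 2.24 Å. Among the five members, in every pair that differs in both, the lower barrier in electronic energy above the reactant at its lowest located minimum at ωB97M-V/def2-TZVP//B3LYP-D3(BJ)/def2-SVP in the gas phase goes with the shorter C7-N2 distance at the transition state.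

The hydrogen in transit needs a look of its own, and the optimised structures have H4-C4 at 1.28 Å at the transition state of the cyclopropyl member, H4-C4 at 1.37 Å at the transition state of the cyano member and H4-C4 at 1.40 Å at the transition state of the methoxycarbonyl member.

C4 bears the group that varies. The next quantity to ask about is the charge on that atom. In rising order of the charge on C4 at the transition state: the methoxycarbonyl member, -0.41 e; the cyano member, -0.38 e; the difluoromethyl member, -0.35 e; the cyanomethyl member, -0.29 e, and the cyclopropyl member, -0.29 e, about the same. Among the five members, in every pair that differs in both, the lower barrier in electronic energy above the reactant at its lowest located minimum at ωB97M-V/def2-TZVP//B3LYP-D3(BJ)/def2-SVP in the gas phase goes with the more negative charge on C4 at the transition state.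

How evenly do the bonds change in each member? In rising order of the synchronicity at the transition state: the methoxycarbonyl member, 0.79; the cyclopropyl member, 0.88, and the cyano member, 0.91, and the cyanomethyl member, 0.91, about the same; the difluoromethyl member, 0.97. Two members allow a closer reading, bond by bond. For the methoxycarbonyl member, the hydrogen's two bonds come first: at the transition state of the methoxycarbonyl member, H4-C4 and H4-O8 are about equally far along. Its carbon-nitrogen bond is the one to set beside them: at the transition state of the methoxycarbonyl member, C7-N2 is less advanced than H4-C4, and H4-O8 is further along than C7-N2 at the transition state of the methoxycarbonyl member. And the difluoromethyl member? C7-N2 and H4-C4 are about equally far along at the transition state of the difluoromethyl member, and H4-C4 and H4-O8 are about equally far along at the transition state of the difluoromethyl member.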